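`CC(C)C[C@@:7]1([N:5](C)C)[N:9]=[N:1]1`

C7-N9 and C7-N1 are the two bonds that have to be broken, and no bond has to be made between atoms that are unbonded in the reactant: `CC(C)C[C@@:7]1([N:5](C)C)[N:9]=[N:1]1>>CC(C)C[C:7][N:5](C)C.[N:9]#[N:1]`. The step drawn here, read from left to right, is a loss of dinitrogen from a diazirine to a carbene. The reactant, `CC(C)C[C:7]1([N:5](C)C)[N:9]=[N:1]1`, is a neutral molecule built on a three-membered ring of C7, N9 and N1. Within that ring N9 and N1 are joined by a double bond, and neither nitrogen atom carries a substituent: the only other bond of each runs to C7. C7 is the one carbon atom of the ring and has four bonds to non-hydrogen atoms: the two ring bonds, one to N5 of a dimethylamino group, and one to the methylene carbon of an isobutyl group. The product side holds two separate molecules, neither with a formal charge. One is `[N:9]#[N:1]`, dinitrogen, made up of N1 and N9 alone, and N9-N1 is drawn there as a triple bond. The other is `CC(C)C[C:7][N:5](C)C`, in which C7 is a two-coordinate carbon with no hydrogen atom on it, and the amino nitrogen N5 stands directly bonded to this carbene centre. A reaction energy here is the product side's energy less the reactant side's, taken between the separate, relaxed molecules of the two sides; the class is one in which one molecule becomes two; the geometries, the harmonic frequencies and the energies all come from one level, B3LYP-D3(BJ)/def2-SVP in the gas phase; 298.15 K, every species an ideal gas at 1 atm. This step's reaction energy: -14.2 kcal/mol in electronic energy, -27.7 kcal/mol in free energy; the correction is -13.5 kcal/mol. One molecule ends as two, so vibration has turned into free motion: the entropy term alone comes to -11.3 kcal/mol; zero-point energy and thermal enthalpy make up the other -2.2 kcal/mol of the correction. Whatever the class, over 8,144 computed steps in which one molecule becomes two, the largest with 24 non-hydrogen atoms, the median of the corrections is -15.1 kcal/mol and four in five fall between -17.1 kcal/mol and -13.3 kcal/mol; a step of an unknown class can go by this: take 15.1 kcal/mol off its electronic reaction energy, give or take 2.0 kcal/mol. That margin comes from the steps counted, most of which lose a small molecule, and does not hold for every class: many steps that split a molecule take off about 18 kcal/mol. The 107 steps counted for this class have their median correction at -14.3 kcal/mol, and four in five of the corrections lie between -14.8 kcal/mol and -12.9 kcal/mol; this step lies inside that range. On a further step of the class the estimate of the reaction energy in free energy is its electronic reaction energy less 14.3 kcal/mol, give or take 1.4 kcal/mol (how far that range reaches from its median); both margins are on the correction between the two kinds of energy, neither on the level's own error. For this step the count of molecules alone leads to -29.3 kcal/mol, the calculation to -27.7 kcal/mol: a gap of 1.6 kcal/mol, inside the count's margin of 2.0 kcal/mol. With the class known, -14.2 kcal/mol less 14.3 kcal/mol comes to -28.5 kcal/mol, which leaves 0.8 kcal/mol to the computed -27.7 kcal/mol, inside the class's margin of 1.4 kcal/mol; of the two the class's rule lands nearer. With the geometries unchanged, a better level, ωB97M-V/def2-TZVP, gives this step an electronic reaction energy of -20.4 kcal/mol.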